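I begin where the forecaster began. It could see the structures and the bonds that change, and it could see the level and the medium. It could see no number of the calculation. The step as drawn is `CO/[C:5]([C:2](C)=[O:9])=[C:6](\C)[CH3:7]>>CO/[C:5](=[C:2](\C)[OH:9])[C:6](C)=[CH2:7]`.

I start with the labels. H7 sits on C7 on the left and on O9 on the right. So the H7-C7 bond breaks and the H7-O9 bond forms. C2-O9 drops to a single bond. C5-C2 rises to a double bond. C6-C5 drops to a single bond, and C7-C6 rises to a double bond. The methoxy group stays on C5 throughout.

The step drawn here, read from left to right, is a [1,5] sigmatropic shift of hydrogen from a methyl group, cis to the carbonyl group, to the oxygen of an enone or enal, giving a dienol.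

Now the forecaster's line of thought. The forecaster mistook the C7 methyl group, which is allylic, for an unactivated one, and so reasoned that a strong carbon-hydrogen bond must be broken. It reasoned that the carbonyl group would be lost. It thought that only a longer conjugation and an enol hydroxyl would come in return. The forecaster concluded that the product should lie above the reactant. From that it expected a late transition state. The forecaster inferred that this energy cost should push the barrier upward. A late transition state should have H7-C7 stretched past its normal length. The forecaster expected H7-O9 to be short already.

I turn to the calculation, and I take the height of the climb before any geometry. The level is ωB97X-D/def2-SVP//B3LYP-D3(BJ)/def2-SVP in the gas phase and the energies are given in electronic energy, unless something else is named; a barrier is counted from the minimum at the reactant end of the path. The saddle point has a single imaginary frequency of 1742i cm-1. For the climb, the calculation gives a barrier in electronic energy above the minimum at the reactant end of the path at ωB97X-D/def2-SVP//B3LYP-D3(BJ)/def2-SVP in the gas phase that comes to 30.7 kcal/mol. The blind forecast of 37.0 kcal/mol for the barrier in electronic energy above the minimum at the reactant end of the path at ωB97X-D/def2-SVP//B3LYP-D3(BJ)/def2-SVP in the gas phase lies 6.3 kcal/mol over the calculated value. Next stands a reaction energy in electronic energy between the minima at the two ends of the path at ωB97X-D/def2-SVP//B3LYP-D3(BJ)/def2-SVP in the gas phase that comes to 13.3 kcal/mol. The path runs in one stage.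

Now the moving hydrogen. I start on the carbon side, with H7-C7 at 1.10 Å at the reactant end of the path. The saddle point has H7-C7 at 1.40 Å at the transition state. The forecast of 1.42 Å for H7-C7 is 0.02 Å longer than the calculated value and counts as a hit. Then the oxygen side. The path ends with H7-O9 at 0.97 Å at the product end of the path. The optimised saddle point has H7-O9 at 1.23 Å at the transition state. The forecast of 1.22 Å for H7-O9 is 0.01 Å shorter than the calculated value and counts as a hit.

Next, charge and bonding. Bond orders are Wiberg bond orders in the IAO basis and charges are IAO charges, at B3LYP-D3(BJ)/def2-SVP. H7 starts with a charge of 0.16 e on H7 at the reactant end of the path, and the saddle point gives it a charge of 0.27 e on H7 at the transition state. C7 starts with a charge of -0.39 e on C7 at the reactant end of the path, and the saddle point gives it a charge of -0.46 e on C7 at the transition state.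

How far has each bond come? The saddle point shows an H7-O9 bond order of 0.43 and an H7-C7 bond order of 0.43. In the chain of heavy atoms I find a C7-C6 bond order of 1.36 and a C5-C2 bond order of 1.33. Beside these stand a C6-C5 bond order of 1.34 and a C2-O9 bond order of 1.39.

Then the imaginary mode. H7-O9 makes up 53% of the stretching of the two forming and breaking bonds in the imaginary mode. H7-C7 makes up 47% of the stretching of the two forming and breaking bonds in the imaginary mode.

I want percentages now. H7-O9 has made 52% of its change in bond order at the transition state. H7-C7 has made 56% of its change in bond order. H7-C7 and H7-O9 are about equally far along at the transition state. On average the two forming and breaking bonds stand at 54% of their change in bond order at the transition state. As to the position of the saddle point on the path, the blind forecast that the transition state would be late does not hold: this is a central transition state.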